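`N#Cc1ccc([C:8]2=[CH:9][CH2:1][C:5](=O)[O:2][CH2:3]2)cc1`

The bonds that have to be made and broken in this step lie among C1, C3, C5, C8, C9 and O2: `N#Cc1ccc([C:8]2=[CH:9][CH2:1][C:5](=O)[O:2][CH2:3]2)cc1>>N#Cc1ccc([C:8]([CH:9]=[CH2:1])=[CH2:3])cc1.O=[C:5]=[O:2]`. The step drawn here, read from left to right, is a retro-hetero-Diels-Alder loss of carbon dioxide from a 3,6-dihydro-2-pyranone to a diene. The reactant holds a six-membered ring of five carbons and one oxygen. Read round that ring from C8: C8 has a double bond to C9, C9 is joined to the methylene carbon C1, C1 to the carbonyl carbon C5, C5 to the ring oxygen O2, O2 to the methylene carbon C3, and C3 back to C8. C5 also bears an exocyclic carbonyl oxygen, which has no label, and its double bond to C5 stays as drawn. C8 bears the one substituent of the ring, a benzene ring with a cyano group in the para position. C9 bears one hydrogen, while C1 and C3 bear two hydrogens each. Every hydrogen stays on its carbon, and the benzene ring and the cyano group have no bond that changes. Two ring bonds break: C1-C5 and C3-O2. The step forms no bond between atoms that were unjoined in the reactant, and the remaining changes lie on bonds already present. C1-C9 rises to a double bond, C8-C3 rises to a double bond, and O2-C5 rises to a double bond, while C9-C8 drops to a single bond. Two molecules stand in place of the ring. One is carbon dioxide, made up of C5, O2 and the exocyclic oxygen. The other is the open-chain diene, whose two double bonds end in the methylene carbons C1 and C3, with the substituted benzene ring on C8. In this class one molecule passes through the saddle point; level, geometries and harmonic frequencies: B3LYP-D3(BJ)/def2-SVP, gas phase; both barriers count from the reactant at its lowest located minimum. Added here is the change in zero-point energy, the energy that a molecule's vibrations keep even at absolute zero. A correction of -2.5 kcal/mol leads from 41.3 kcal/mol in electronic energy to 38.8 kcal/mol with zero-point energy. Over 491 counted reactions of the class: a median of -2.5 kcal/mol, -2.8 kcal/mol to -2.1 kcal/mol for four in five. For a further reaction of the class: its electronic barrier less 2.5 kcal/mol, margin 0.4 kcal/mol: enough in at least four of five counted reactions. Here: 38.8 kcal/mol with the median correction, 38.8 kcal/mol by the calculation: 0.0 kcal/mol apart, inside the margin.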